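The forecaster thought of one move on seeing this drawing: `C[CH:2]=[N+:9]=[N-:1].O=[N+]([O-])c1cccc(C[C:7]#[CH:5])c1>>C[C@@H:2]1[N:9]=[N:1][CH:5]=[C:7]1Cc1cccc([N+](=O)[O-])c1`. As drawn, from left to right, this step is a 1,3-dipolar cycloaddition of a diazo compound to an alkyne. Partner A is `C[CH:2]=[N+:9]=[N-:1]`, which bears N1, C2 and N9, and partner B is `[CH:5]#[C:7]Cc1cccc([N+](=O)[O-])c1`, which bears C5 and C7.

Start with what the drawing shows. C2 carries a methyl group and one hydrogen, and it is joined to N9, which in turn is joined to the end nitrogen N1. On the other molecule, C5 is the bare end of the alkyne and carries one hydrogen. C7 carries a methylene group, and that group leads to a benzene ring with a nitro group on it. Two bonds form, C2-C7 and N1-C5. In the product, C2, N9, N1, C5 and C7 make up a ring of five atoms, drawn with a double bond between N9 and N1 and another between C5 and C7.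

The forecaster reasoned that the methyl group on C2 should raise the filled orbital of the dipole and lower the barrier. The nitro group was thought to be too remote to do more than pull slightly on the alkyne. The forecaster argued that the terminal carbon C5 should carry the larger empty-orbital coefficient. It reasoned that joining the substituted C2 to the substituted C7 would work against the orbitals and would sit above the other orientation. The forecaster judged that these effects would together fix its figure for the barrier. The forecaster expected C2-C7 to be the shorter bond at the transition state, led by the nucleophilic carbon. It expected N1-C5 to be the longer one. Both bonds should still be far from their final lengths. The forecaster reasoned that an appreciably exothermic step should reach its transition state early.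

Now to the optimised structures. The path runs in one stage, and the saddle point on it has a single imaginary frequency of 463i cm-1.

The carbon-carbon contact comes up for inspection here, with C2-C7 measuring 2.27 Å at the transition state. The forecast of 2.25 Å for C2-C7 was 0.02 Å too short, which counts as a hit.

Across the ring sits the carbon-nitrogen contact, with N1-C5 measuring 2.31 Å. The forecast of 2.45 Å for N1-C5 was 0.14 Å too long, which counts as a hit.

For scale, the finished ring has C2-C7 measuring 1.50 Å at the product end of the path and N1-C5 measuring 1.43 Å.

How far have the bonds come at the saddle point? The bond orders are of Wiberg's kind, in the IAO basis and the charges are IAO charges, at B3LYP-D3(BJ)/def2-SVP. The two new bonds stand at C2-C7 with a bond order of 0.29 at the transition state and N1-C5 with a bond order of 0.26. C2-C7 has made 29% of its change in bond order, and N1-C5 has made 24% of its change in bond order. On average the two forming bonds stand at 27% of their change in bond order, and the step has a synchronicity of 0.89 at the transition state. The bonds already present in the partners show C2-N9 with a bond order of 1.30 at the transition state, C7-C5 with a bond order of 2.57 and N9-N1 with a bond order of 2.29. The blind forecast that the transition state would be early holds: this is an early transition state.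

Next come the orbitals of the two partners. Partner A has the HOMO of partner A at -5.7 eV at B3LYP-D3(BJ)/def2-SVP and the LUMO of partner A at -1.2 eV at B3LYP-D3(BJ)/def2-SVP. Partner B has the HOMO of partner B at -7.5 eV at B3LYP-D3(BJ)/def2-SVP and the LUMO of partner B at -2.6 eV at B3LYP-D3(BJ)/def2-SVP. The gap from the HOMO of partner B to the LUMO of partner A at B3LYP-D3(BJ)/def2-SVP, 6.3 eV, is larger than the gap from the HOMO of partner A to the LUMO of partner B at B3LYP-D3(BJ)/def2-SVP, 3.1 eV. The electrons go with that picture of the saddle point: partner A has given up 0.11 e of charge at the transition state, and partner B has taken up 0.11 e of charge at the transition state.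

That leaves the energies. Unless something else is named, an energy here is an electronic energy with zero-point energy at ωB97M-V/def2-TZVP on geometries from B3LYP-D3(BJ)/def2-SVP in the gas phase and a barrier is counted from the separated molecules.

Bending each molecule into its saddle-point shape has a price. The electronic distortion energy of partner B at B3LYP-D3(BJ)/def2-SVP in the gas phase, 10.7 kcal/mol, is smaller than that of partner A, 16.2 kcal/mol. Once bent, the two meet with an electronic interaction energy of -16.5 kcal/mol between the two distorted partners at the transition state at B3LYP-D3(BJ)/def2-SVP in the gas phase.

The whole step comes to a reaction energy of -53.7 kcal/mol between the separate, relaxed molecules of the two sides, in electronic energy with zero-point energy at ωB97M-V/def2-TZVP//B3LYP-D3(BJ)/def2-SVP in the gas phase.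

A plain figure for the climb is a barrier that comes to 10.5 kcal/mol above the separated molecules, in electronic energy at B3LYP-D3(BJ)/def2-SVP in the gas phase.

The climb that a chemist plans around is a barrier that comes to 15.2 kcal/mol above the separated molecules, in electronic energy with zero-point energy at ωB97M-V/def2-TZVP//B3LYP-D3(BJ)/def2-SVP in the gas phase. The blind forecast of 14.0 kcal/mol for the barrier in electronic energy with zero-point energy above the separated molecules at ωB97M-V/def2-TZVP//B3LYP-D3(BJ)/def2-SVP in the gas phase was 1.2 kcal/mol too low, which counts as a hit.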